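A: Take `N/[N:3]=[CH:8]\[C:2](N)=[C:6](/N)O>>N[N:3]1[CH:8]=[C:2](N)[C:6]1(N)O`. N3 carries an amino group, C8 a hydrogen, C2 an amino group, and C6 both an amino group and a hydroxyl group. In the open chain, N3 is double bonded to C8, C8 single bonded to C2, and C2 double bonded to C6.

B: And what does the drawing ask of these atoms?

A: C6-N3 forms. C6-C2 drops to a single bond, C2-C8 rises to a double bond, and C8-N3 drops to a single bond.

B: Is any bond broken outright?

A: None breaks. The drawn product holds a four-membered ring.

B: What would one foresee from the structures alone?

A: The forecaster reasoned that the closure would be markedly uphill, since a small ring would be built from an open chain. The forecaster thought that the conjugation of that chain would be lost. It reasoned that an uphill closure should have a transition state resembling the product, so that state should sit late. It pictured the N3 to C6 distance as already short at that point. The forecaster expected the cost of building this ring to set the barrier. It also expected one stage through a single transition state, since only one bond would form.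

B: Before any number, what is the convention?

A: Energies are given in electronic energy at B3LYP-D3(BJ)/def2-SVP in the gas phase, unless something else is named, and a barrier is counted from the minimum at the reactant end of the path. Bond orders are Wiberg bond orders in the IAO basis.

B: Where does the transition state lie?

A: The transition state lies at 43% of the stretch of the path in which the bonds change. Look at C6-N3: at 43% of the stretch of the path in which the bonds change the electronic energy at B3LYP-D3(BJ)/def2-SVP in the gas phase is 62.8 kcal/mol above the minimum at the reactant end of the path, with C6-N3 at 2.21 Å (bond order 0.41). The blind forecast that the transition state would be late does not hold: judged by how far the bond changes have come, the transition state is central.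

B: How high is the climb to that saddle point?

A: The calculation gives a 62.8 kcal/mol barrier in electronic energy above the minimum at the reactant end of the path at B3LYP-D3(BJ)/def2-SVP in the gas phase. Beside it stands a 61.9 kcal/mol barrier in electronic energy above the minimum at the reactant end of the path at ωB97M-V/def2-TZVP//B3LYP-D3(BJ)/def2-SVP in the gas phase. The blind forecast of 42.0 kcal/mol for the barrier in electronic energy above the minimum at the reactant end of the path at B3LYP-D3(BJ)/def2-SVP in the gas phase was 20.8 kcal/mol too low.

B: Past the transition state, where does C6-N3 stand?

A: At 74% of the stretch of the path in which the bonds change the electronic energy at B3LYP-D3(BJ)/def2-SVP in the gas phase is 51.4 kcal/mol above the minimum at the reactant end of the path, with C6-N3 at 1.88 Å (bond order 0.69). At 74% of that stretch the path is not yet at its end: the energy there lies 28.1 kcal/mol above the minimum at the product end of the path. The step carries a reaction energy of 23.3 kcal/mol in electronic energy between the minima at the two ends of the path at B3LYP-D3(BJ)/def2-SVP in the gas phase.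

B: How many stages does the path run in?

A: The blind forecast that the path would run in one stage holds: the path runs in one stage.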